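`c1cc([C@H:5]2C[CH:3]=[CH:2][CH:1]=[CH:4]2)ccn1`

A pyridine ring, joined through the carbon opposite its nitrogen, stands on C5 in the reaction `c1cc([C@H:5]2C[CH:3]=[CH:2][CH:1]=[CH:4]2)ccn1>>c1cc([C:5]2=[CH:4][CH:1]=[CH:2][CH2:3]C2)ccn1`. The step drawn here, read from left to right, is a [1,5]-sigmatropic hydrogen shift. The reactant is a cyclohexadiene: its six-membered carbon ring consists of C5, C4, C1, C2, C3 and one unlabelled methylene carbon, which links C3 to C5. C5 carries four different substituents, namely H5, the pyridine ring, the methylene carbon and C4, and it is the one stereocentre of the reactant. C4-C1 and C2-C3 are the two double bonds, conjugated through the single bond C1-C2. C4, C1, C2 and C3 each bear one hydrogen, and no group other than hydrogen stands on any of them. The reacting atoms thus form an unbranched chain of five carbons, with the pyridine ring on one end, C5, and a plain ring carbon, C3, on the other. The molecule is neutral, and reactant and product are isomers. H5 changes its carbon: the H5-C5 bond breaks and the H5-C3 bond forms. In the same step, C5-C4 rises to a double bond and C1-C2 rises to a double bond, while C4-C1 drops to a single bond and C2-C3 drops to a single bond. The product has no stereocentre. Its new diene consists of the double bonds C5-C4 and C1-C2, C5 now bears the pyridine ring as a substituent on that diene, and C3 is now a methylene carbon bonded to the unlabelled methylene carbon. Counted from the reactant at its lowest located minimum: electronic energies, gas phase, geometries from B3LYP-D3(BJ)/def2-SVP throughout. At M06-2X/def2-TZVP this step's barrier is 40.6 kcal/mol, at ωB97M-V/def2-TZVP 41.0 kcal/mol: a move by +0.4 kcal/mol. Over 502 steps of the class, computed alike, that change has a median of +0.2 kcal/mol; its middle eight tenths run from -0.4 kcal/mol to +1.0 kcal/mol: this step lies inside that span. A small median move, +0.2 kcal/mol: on a next step of this class computed alike allow for 0.8 kcal/mol around the barrier at M06-2X/def2-TZVP with the median added: so near the sum came to the barrier at ωB97M-V/def2-TZVP in eight of ten or more of these steps. Tried on this step: 40.8 kcal/mol expected, 41.0 kcal/mol found at ωB97M-V/def2-TZVP: off by 0.2 kcal/mol, inside the allowance.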